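On the drawing, `N[C:5](N)=[N:1]O.C/[CH:6]=[CH:7]\N>>C[C@@H:6]1[C:5](N)(N)[N:1](O)[C@@H:7]1N`, C5 carries two amino groups and a double bond to N1, and N1 carries a hydroxyl group. In the other partner, `C/[CH:6]=[CH:7]\N`, C6 carries a methyl group, C7 carries an amino group, and a double bond joins the two carbons. Each of the four reacting atoms therefore bears a group other than hydrogen.

The product, `C[C@H:6]1[C@@H:7](N)[N:1](O)[C:5]1(N)N`, shows what has to change. C6-C5 forms as a new bond, and C7-N1 forms as a new bond. C7-C6 drops to a single bond, and C5-N1 drops to a single bond. The drawn product has a four-membered ring made of C5, N1, C7 and C6. Both amino groups stay on C5, the hydroxyl group stays on N1, and C6 and C7 keep their groups.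

For someone planning a reaction, the drawing gives the bonds and the groups. A height has to come from a calculation, and that height always belongs to a level. At the saddle point, the reacting atoms form a ring of four atoms. This structure and the minima on both sides were optimised at B3LYP-D3(BJ)/def2-SVP in gas phase. The levels B3LYP/def2-SVP, M06-2X/def2-TZVP and ωB97M-V/def2-TZVP are single points on those geometries.

How high is this barrier? How far does the number differ from one level to another, and in which direction does each change of level take it?

For the numbers that answer this, the level is B3LYP-D3(BJ)/def2-SVP in the gas phase and the energies are given in electronic energy, unless something else is named; a barrier is counted from the separated molecules.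

Start with the change of a single term: at B3LYP-D3(BJ)/def2-SVP, in electronic energy, the D3(BJ) dispersion term lowers the barrier, counted from the separated molecules, by 8.4 kcal/mol. The next move changes both the functional and the basis set. Going from B3LYP-D3(BJ)/def2-SVP to M06-2X/def2-TZVP//B3LYP-D3(BJ)/def2-SVP, in electronic energy in the gas phase, raises the barrier, counted from the separated molecules, by 5.0 kcal/mol. Then comes one more move of that kind: going from B3LYP-D3(BJ)/def2-SVP to ωB97M-V/def2-TZVP//B3LYP-D3(BJ)/def2-SVP, in electronic energy in the gas phase, raises the barrier, counted from the separated molecules, by 3.6 kcal/mol.

Those are the shifts, but a paper quotes the barrier itself. Where the geometry was found, the calculation has a barrier in electronic energy above the separated molecules at B3LYP-D3(BJ)/def2-SVP in the gas phase that comes to 49.8 kcal/mol. With the dispersion term left out, this saddle point carries a barrier in electronic energy above the separated molecules at B3LYP/def2-SVP//B3LYP-D3(BJ)/def2-SVP in the gas phase that comes to 58.2 kcal/mol. Next comes a barrier in electronic energy above the separated molecules at M06-2X/def2-TZVP//B3LYP-D3(BJ)/def2-SVP in the gas phase that comes to 54.8 kcal/mol. Finally, the same structures give a barrier in electronic energy above the separated molecules at ωB97M-V/def2-TZVP//B3LYP-D3(BJ)/def2-SVP in the gas phase that comes to 53.4 kcal/mol.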